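In the reactant, `CS[C:3](=[S:2])[O:1][c:5]1ccc(-c2cccnc2)cc1`, the carbon C3 bears three groups: a methylsulfanyl group, a doubly bonded sulfur S2, and an oxygen O1 that joins it to the ring carbon C5. The reaction as drawn is `CS[C:3](=[S:2])[O:1][c:5]1ccc(-c2cccnc2)cc1>>CS[C:3]([S:2][c:5]1ccc(-c2cccnc2)cc1)=[O:1]`. The step drawn here, read from left to right, is a 1,3 shift of an aryl group from oxygen to sulfur in O-aryl thiono compounds.

Both molecules are neutral, and each holds two linked six-membered rings, a benzene ring and a pyridine ring. C5 belongs to the benzene ring and carries no hydrogen; its two ortho neighbours each carry one. The position para to C5 bears the pyridine ring, attached through a ring carbon meta to the nitrogen. Along the chain of the reactant, C5 is bonded to O1, O1 to C3, and C3 to S2, which leaves S2 separated from C5 by two atoms and bonded to nothing else. The sulfur of the methylsulfanyl group is bonded to C3 and to a methyl carbon. Two drawn changes concern the ring carbon: C5-S2 forms and C5-O1 breaks. At the neighbouring centre, O1-C3 rises to a double bond and C3-S2 drops to a single bond. In the product, `CS[C:3]([S:2][c:5]1ccc(-c2cccnc2)cc1)=[O:1]`, C5 bears S2 where the reactant has O1, O1 is a terminal carbonyl oxygen on C3, and S2 bridges C3 and the benzene ring.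

The two barriers are taken from the reactant at its lowest located minimum; one level serves throughout, B3LYP-D3(BJ)/def2-SVP, for geometries and harmonic frequencies too; free energies are for an ideal gas at 1 atm, 298.15 K; in this class one molecule passes through the saddle point. To the electronic barrier are added the changes in zero-point energy and thermal enthalpy and the entropy term, which is minus the temperature times the change in entropy. The correction of -0.5 kcal/mol carries this step's electronic barrier, 39.9 kcal/mol, to the barrier in free energy, 39.4 kcal/mol. In the 253 steps counted for this class the median correction is -1.1 kcal/mol, four in five from -1.8 kcal/mol to -0.4 kcal/mol; this step's correction lies inside that range. An estimate for a further step of the class: its electronic barrier with 1.1 kcal/mol taken off, give or take 0.7 kcal/mol; at least four counted steps in five bear that out. 39.9 kcal/mol less 1.1 kcal/mol leaves 38.8 kcal/mol; computed: 39.4 kcal/mol; the gap, 0.6 kcal/mol, lies inside the margin.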